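Notes for later, so I can rebuild this pair from the drawings alone.

Start with the chain `C/[N:1]=[N+:4](\C)[N-:5]C1CC1`. Three nitrogens in a row: N1 carries a methyl group, the central N4 carries a methyl group and the formal plus charge, and N5 carries a cyclopropyl group and the formal minus charge. The cyclopropyl ring stays intact as drawn on both sides of the reaction. Its partner is `Cl[C:6]#[CH:3]`, a triple bond between C3 and C6. Chlorine sits on C6 and hydrogen sits on C3.

The chain has two ends that can bond, N1 and N5, and the triple bond has two carbons to offer. That leaves two ways to pair them, and either way a five-membered ring of three nitrogens and two carbons closes.

Path 1 is drawn as `C/[N:1]=[N+:4](\C)[N-:5]C1CC1.Cl[C:6]#[CH:3]>>C[N:1]1[N:4](C)[N:5](C2CC2)[C:6](Cl)=[CH:3]1`. Here N1-C3 forms and N5-C6 forms. In this product the carbon with the chlorine is bonded to the nitrogen with the cyclopropyl group, and the carbon with the hydrogen is bonded to the nitrogen with the terminal methyl group.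

Path 2 is drawn as `C/[N:1]=[N+:4](\C)[N-:5]C1CC1.Cl[C:6]#[CH:3]>>C[N:1]1[N:4](C)[N:5](C2CC2)[CH:3]=[C:6]1Cl`. Here N1-C6 forms and N5-C3 forms. The partners are swapped in this product: chlorine-bearing carbon on the methyl nitrogen, hydrogen-bearing carbon on the cyclopropyl nitrogen. On either path N1-N4 drops to a single bond, and C3 and C6 end up joined by a double bond in the ring.

From these structures the forecaster reasoned that N5 was the nucleophilic end of the chain. It reasoned that the chlorine would act as a weak lone-pair donor through the pi system. It mistakenly expected this donation to push the larger empty-orbital coefficient onto the remote carbon C3, when such donation in fact pushes it onto C6. On that mistaken premise, N5 should prefer to bond to C3. N1 would close onto C6, and the forecaster thought, by the same mistake, that the chlorine lone pair would give C6 some extra electron density to accept, though that density goes mainly to C3. The forecaster judged the cyclopropyl group and the chlorine to be the two largest substituents. It reasoned that path 1 would bring them together at one forming bond, while path 2 would pair cyclopropyl with hydrogen and methyl with chlorine. The forecaster expected that path 2 would have the lower barrier.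

The level is ωB97M-V/def2-TZVP//B3LYP-D3(BJ)/def2-SVP in the gas phase and the energies are given in electronic energy, unless something else is named; a barrier is counted from the separated molecules. On the barriers, the blind forecast that path 2 would have the lower barrier does not hold: the barrier in electronic energy above the separated molecules at ωB97M-V/def2-TZVP//B3LYP-D3(BJ)/def2-SVP in the gas phase on path 2, 14.5 kcal/mol, and that on path 1, 15.1 kcal/mol, are about the same.

Now the saddle points themselves, where on each path the reacting atoms form a ring of five atoms. What I want from each one is the distance across the two new bonds and how far those bonds have come. By bond order is meant the Wiberg bond order in the IAO basis, at B3LYP-D3(BJ)/def2-SVP.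

Path 1, distances: N5-C6 at the transition state of path 1, 2.26 Å, is longer than N1-C3, 2.11 Å. Turning from distance to progress, at the transition state of path 1, N1-C3 and N5-C6 are about equally far along.

Path 2, same two questions, with N1-C6 and N5-C3 as the new bonds. For the distances, N5-C3 at the transition state of path 2, 2.23 Å, is longer than N1-C6, 2.13 Å. On progress, at the transition state of path 2, N1-C6 and N5-C3 are about equally far along.

Where do the saddle points stand along the reaction coordinate? In the calculation, the transition state is early in both paths. The two paths are about the same in the mean share of their change in bond order that the two forming bonds have made and the synchronicity, all at the transition state.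

Back to the two barriers, now side by side: the barrier in electronic energy above the separated molecules at ωB97M-V/def2-TZVP//B3LYP-D3(BJ)/def2-SVP in the gas phase of path 1 and that of path 2 lie 0.6 kcal/mol apart, which counts as about the same. Path 2 and path 1 lie too close to name a winner.

Next, the two ring products, each measured against the starting molecules. Here the reaction energy in electronic energy between the separate, relaxed molecules of the two sides at ωB97M-V/def2-TZVP//B3LYP-D3(BJ)/def2-SVP in the gas phase on path 2, -61.8 kcal/mol, and that on path 1, -61.5 kcal/mol, are about the same.

One last look at the barriers: the barrier in electronic energy above the separated molecules at B3LYP-D3(BJ)/def2-SVP in the gas phase on path 2, 10.0 kcal/mol, and that on path 1, 10.7 kcal/mol, are about the same.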